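In `COC(OC)[C:9](=[CH2:5])[CH2:4][O:6][C:7](C(F)(F)F)=[NH:3]>>COC(OC)[C:9]([CH2:5][NH:3][C:7](C(F)(F)F)=[O:6])=[CH2:4]`, the bond to make is N3-C5 and the bond to break is O6-C4. As drawn, from left to right, this step is a [3,3]-sigmatropic rearrangement of an allylic imidate to an amide (the Overman type).

The left side is `[CH2:5]=[C:9]([CH2:4][O:6][C:7](=[NH:3])C(F)(F)F)C(OC)OC`, a trifluoroacetimidate whose oxygen O6 carries an allylic chain. C7 is the imidate carbon: it holds O6 by a single bond, N3 by a double bond, and a trifluoromethyl group as its third partner. N3 carries one hydrogen and has no carbon partner other than C7. O6 is joined to C4, a methylene carbon, and C4 is joined to C9. C9 is the inner carbon of the alkene and bears a dimethoxymethyl group, a carbon with two methoxy groups and one hydrogen, which makes this end of the molecule a dimethyl acetal. C5 is the methylene end of the alkene, double-bonded to C9.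

The right side is `[CH2:4]=[C:9]([CH2:5][NH:3][C:7](=[O:6])C(F)(F)F)C(OC)OC`, a trifluoroacetamide whose nitrogen carries an allylic chain. N3 is bonded to C5 and to C7 and carries one hydrogen. O6 is bonded to C7 alone, as the carbonyl oxygen of the amide. C7-O6 rises to a double bond, and N3-C7 drops to a single bond. In the chain, C4-C9 rises to a double bond, and C9-C5 drops to a single bond. C4 is the methylene end of the alkene on this side, and C5 is the methylene group between C9 and the amide nitrogen.

Both levels are run on one set of geometries, from B3LYP-D3(BJ)/def2-SVP; the comparison is of electronic energies in the gas phase; reaction energies are differences between the reactant and the product, each at its lowest located minimum. From B3LYP-D3(BJ)/def2-SVP to B3LYP-D3(BJ)/def2-TZVP this step's reaction energy goes from -22.4 kcal/mol to -21.2 kcal/mol; the shift is +1.2 kcal/mol. Within the class, over 279 counted steps, the same change of level shifts the reaction energy by +1.6 kcal/mol in the median, by +0.6 kcal/mol to +2.5 kcal/mol in eight of ten; this step is among those counted and lies inside that span. As to a further step of the class, the class's rule gives its reaction energy at B3LYP-D3(BJ)/def2-TZVP as the one at B3LYP-D3(BJ)/def2-SVP plus 1.6 kcal/mol, with a margin of 1.0 kcal/mol (how far the span above reaches from its median); that margin is on the change of level alone. On this step: -22.4 kcal/mol plus 1.6 kcal/mol gives -20.8 kcal/mol, against -21.2 kcal/mol at B3LYP-D3(BJ)/def2-TZVP, 0.4 kcal/mol away, inside the margin.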